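I start with what is drawn. The methyl member is `C[C@@H:5]1[O:8][CH2:3]1`, a ring of three atoms: C5, O8 and C3. C5 carries H5 and the methyl group. C3 is a methylene end. The methoxymethyl member, `COC[C@@H:5]1[O:8][CH2:3]1`, has the same ring, and the group on C5 is now a methoxymethyl group. Nothing else is changed.

What has to happen? I read it off `C[C@@H:5]1[O:8][CH2:3]1>>C[C-:5]=[O+:8][CH3:3]`. C5-C3 breaks, which opens the ring. C5-H5 breaks and C3-H5 forms, which carries H5 across to the methylene end. The product is drawn with a formal negative charge on C5 and a formal positive charge on O8. I note where the change sits: on C5 itself, the atom that gives up two bonds.

Now the expectation from the structures alone. The forecaster reasoned that C5 would build up a lone pair as its two bonds loosen. It thought that a methyl group would offer little to such a centre. The forecaster argued that the extra oxygen would make the methoxymethyl group pull electrons through the single bonds, and that this should steady the developing lone pair. It reasoned that this oxygen could also add an electrostatic help near O8. The methoxymethyl member was therefore expected to have the lower barrier, by a modest gap.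

I need energies now, and one convention for them: unless something else is named, an energy here is an electronic energy at ωB97M-V/def2-TZVP on geometries from B3LYP-D3(BJ)/def2-SVP in the gas phase, and a barrier is counted from the minimum at the reactant end of the path. On the direction, the forecast that the methoxymethyl member would have the lower barrier does not hold: the barrier for the methyl member, 76.6 kcal/mol, and that for the methoxymethyl member, 76.9 kcal/mol, are about the same. On the size, the forecast of 2.0 kcal/mol for the gap by which the methoxymethyl member would lie below the other came out 2.3 kcal/mol too large. Put side by side at this level of theory, the barrier of the methoxymethyl member and that of the methyl member lie 0.3 kcal/mol apart, which counts as about the same.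

Next I look at each transition state. The group stands on C5. I ask about the hydrogen in flight. For the methyl member the calculation gives C3-H5 at 1.24 Å and C5-H5 at 1.44 Å and C5-C3 at 1.85 Å at the transition state of the methyl member. For the methoxymethyl member it gives C3-H5 at 1.23 Å and C5-H5 at 1.44 Å and C5-C3 at 1.84 Å at the transition state of the methoxymethyl member.

How far have the bonds come? One word on the measure: the bond orders are of Wiberg's kind, in the IAO basis, at B3LYP-D3(BJ)/def2-SVP. Over the whole set of such quantities, the two members are about the same in the C3-H5 distance, the C5-H5 distance, the C5-C3 distance, the mean share of their change in bond order that the three forming and breaking bonds have made and the synchronicity, all at the transition state. By the calculation's own classification, the transition state of the methyl member is central, and the transition state of the methoxymethyl member is late.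

Where does the step end? At this level, the reaction energy in electronic energy between the minima at the two ends of the path at ωB97M-V/def2-TZVP//B3LYP-D3(BJ)/def2-SVP in the gas phase for the methyl member, 44.6 kcal/mol, and that for the methoxymethyl member, 45.4 kcal/mol, are about the same.

One check remains, the barriers at the level of the geometries. The calculation gives a 78.5 kcal/mol barrier at B3LYP-D3(BJ)/def2-SVP for the methyl member and a 79.0 kcal/mol barrier at B3LYP-D3(BJ)/def2-SVP for the methoxymethyl member.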